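The bonds to be made and broken carry their atom labels in the reaction `C[C@@H:8]([CH:1]=O)[C:4](=O)[NH2:9]>>C[CH:8]=[C:4]=O.O=[CH:1][NH2:9]`. What changes in this step is this: a carbon-nitrogen bond forms, a carbon-carbon bond breaks, a carbon-nitrogen bond breaks and a carbon-carbon single bond becomes a double bond; the class of this step holds steps that start from one molecule, taken from two public data sets and computed anew, that share one pattern of such changes with it. Of a structure only the changing bonds, and which of them have an atom in common, decide on membership; 10 non-hydrogen atoms is the largest member's size. N9-C1 is the new bond, C8-C1 and C4-N9 are the two bonds that break, and C8-C4 rises to a double bond. The reactant is one open-chain molecule in which an aldehyde group and a primary amide group stand on the same carbon, C8. C8 also bears a methyl group and one hydrogen, and it is the one stereocentre as drawn. C1 is the aldehyde carbon, with its oxygen and one hydrogen. C4 is the amide carbonyl carbon, with its oxygen and the nitrogen N9, which bears two hydrogens. N9 and C1 are linked in the reactant through C4 and C8. At the saddle point the reacting atoms N9, C1, C8 and C4 form a ring of four atoms. Two molecules come out of the step. One is formamide, in which C1 now bears N9. The other is methylketene, in which C4 has double bonds to C8 and to its oxygen, and the stereocentre is gone. Geometries from B3LYP-D3(BJ)/def2-SVP; on them electronic energies in the gas phase, barriers from the minimum at the reactant end of the path. The barrier of this step: 60.7 kcal/mol at M06-2X/def2-TZVP; 62.1 kcal/mol at ωB97M-V/def2-TZVP; the move, +1.4 kcal/mol. That move has a median of +0.1 kcal/mol in its class (419 steps computed alike) and runs from -1.2 kcal/mol to +1.2 kcal/mol in eight of ten: this step lies over the upper end of that span. In the median the class hardly moves, by +0.1 kcal/mol: what matters is the allowance; for a next step of this class computed alike, add the class's median to its barrier at M06-2X/def2-TZVP and allow 1.3 kcal/mol either way for the barrier at ωB97M-V/def2-TZVP: it held in eight of ten or more of these steps. If nothing is added, this step's barrier at M06-2X/def2-TZVP is 1.4 kcal/mol off the one at ωB97M-V/def2-TZVP; once the median is added the distance is 1.3 kcal/mol (the sum: 60.8 kcal/mol): within the allowance; the allowance is the longer of the span's two sides from the median, so a step beyond the end nearer the median can still lie within the allowance. This step is itself among the 419 steps counted.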